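`O=[C:9]=[CH:6]F.CC[CH:5]=[O:8]>>CC[C@@H:5]1[C@@H:6](F)[C:9](=O)[O:8]1`

`O=[C:9]=[CH:6]Br.CC[CH:5]=[O:8]>>CC[C@@H:5]1[C@@H:6](Br)[C:9](=O)[O:8]1`

The two reactions shown share their class: either one, taken from left to right as drawn, is a [2+2] cycloaddition of a ketene with a carbonyl compound to a beta-lactone.

The fluoro member and the bromo member share their aldehyde partner, `CC[CH:5]=[O:8]`, with its carbonyl carbon C5 and oxygen O8, and they share their bond changes. On the left-hand side of each stand two separate molecules: that aldehyde and a ketene, `O=[C:9]=[CH:6]F` in the fluoro member and `O=[C:9]=[CH:6]Br` in the bromo member. On the right-hand side stands one molecule, `CC[C@@H:5]1[C@@H:6](F)[C:9](=O)[O:8]1` in the fluoro member and `CC[C@@H:5]1[C@@H:6](Br)[C:9](=O)[O:8]1` in the bromo member. Its four-membered ring runs through C5, C6, C9 and O8. The right-hand side has two new bonds that the left-hand side lacks: C6-C5 forms and C9-O8 forms. C5-O8 drops to a single bond, and C6-C9 drops to a single bond. The one group that is changed is the halogen: fluorine in the fluoro member, bromine in the bromo member. On both sides it sits directly on C6, one of the atoms whose bonds change.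

The same structures, optimised at B3LYP-D3(BJ)/def2-SVP, are used for both kinds of energy, and the harmonic frequencies come from that level; lower means more negative or less positive, and a lower member is named only where the two differ by more than 1.0 kcal/mol; either member's reaction energy is a difference between the separate, relaxed molecules of the two sides: right-hand side less left-hand side; the reaction energies compared come from the single level B3LYP-D3(BJ)/def2-SVP, for the gas phase; in the zero-point-corrected energy each molecule's electronic energy is raised by the zero-point energy of its harmonic vibrations. Taken in electronic energy, the reaction energy is -43.5 kcal/mol in the fluoro member's case and -35.4 kcal/mol in the bromo member's; the two differ by 8.1 kcal/mol, with the fluoro member the lower. In the zero-point-corrected energy the reaction energy of the fluoro member is -38.4 kcal/mol and that of the bromo member -30.6 kcal/mol: a difference of 7.8 kcal/mol, and the fluoro member lies lower. The bromo member's reaction energy less the fluoro member's equals the energy of an exchange on paper, in which the bromo member's reaction runs forwards and the fluoro member's backwards. The shifts from electronic energy to the zero-point-corrected energy are +5.1 kcal/mol (the fluoro member) and +4.8 kcal/mol (the bromo member); that takes the difference from +8.1 kcal/mol to +7.8 kcal/mol: a change of 0.3 kcal/mol. The count for this class covers 461 pairs built from 357 reactions: the median shift of a reaction energy is 4.8 kcal/mol in size, the median change of a difference 0.2 kcal/mol; eight in ten differences change by 0.4 kcal/mol or less; 393 pairs can be ranked in electronic energy, and in the zero-point-corrected energy the ranking is unchanged in 388, reversed in none and lost, as too close, in 5; that count includes this pair. Given a further pair from this class, no correction is applied: the difference in electronic energy is taken over in the zero-point-corrected energy, and eight times out of ten that misses by 0.4 kcal/mol or less; in 388 of the 393 ranked pairs the lower member stays the same; single reaction energies are shifted at least twice as much, 4.8 kcal/mol against 0.2 kcal/mol in the median; the accuracy of the harmonic treatment is not what these counts test. The rule, applied to this pair, misses by 0.3 kcal/mol, within the 0.4 kcal/mol allowed; and the fluoro member keeps the lower reaction energy from electronic energy to the zero-point-corrected energy.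

How often such an estimate holds was counted on some computed cases of the class; for further cases it may hold less often.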